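How far does the barrier of this step differ from one level of theory to the next?

Start with what sits on the reacting atoms in `O=[S@@:1](c1ccccc1Cl)[O:4][CH2:3][C:9]#[CH:7]>>O=[S@:1](c1ccccc1Cl)([CH:7]=[C:9]=[CH2:3])=[O:4]`. On the left, S1 carries a doubly bonded oxygen, O4 and a benzene ring with chlorine on the carbon next to the one joined to sulfur. O4 is bonded to the methylene carbon C3, and C3 is bonded to C9, the inner carbon of an alkyne whose end, C7, bears one hydrogen. On the right, C7 is bonded to sulfur and the three carbons form a chain of two double bonds. So C7-S1 forms and C3-O4 breaks. The triple bond C7-C9 becomes a double bond, C9-C3 rises to a double bond, and O4-S1 rises to a double bond. The step drawn here, read from left to right, is a [2,3] rearrangement of a propargyl sulfinate to an allenyl sulfone. At the saddle point the reacting atoms form a ring of five atoms.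

The saddle point and the minima on both sides were optimised at B3LYP-D3(BJ)/def2-SVP, and every other level is a single point on those geometries. How high is the barrier at each level, and what is the reaction energy there?

The setting, unless another is named: electronic energy, B3LYP-D3(BJ)/def2-SVP, the gas phase; a barrier is measured from the reactant at its lowest located minimum. The calculation starts us off with a 33.4 kcal/mol barrier at B3LYP-D3(BJ)/def2-SVP in the gas phase, in electronic energy, above the reactant at its lowest located minimum. Beside it stands a reaction energy of -0.1 kcal/mol at B3LYP-D3(BJ)/def2-SVP in the gas phase, in electronic energy, between the reactant and the product, each at its lowest located minimum.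

What comes of keeping this functional and exchanging the basis set? The step now has a 30.6 kcal/mol barrier at B3LYP-D3(BJ)/6-31G(d)//B3LYP-D3(BJ)/def2-SVP in the gas phase, in electronic energy, above the reactant at its lowest located minimum. With it comes a reaction energy of -5.4 kcal/mol at B3LYP-D3(BJ)/6-31G(d)//B3LYP-D3(BJ)/def2-SVP in the gas phase, in electronic energy, between the reactant and the product, each at its lowest located minimum. Set against B3LYP-D3(BJ)/def2-SVP, B3LYP-D3(BJ)/6-31G(d)//B3LYP-D3(BJ)/def2-SVP lowers the barrier, counted from the reactant at its lowest located minimum, by 2.8 kcal/mol, both in electronic energy in the gas phase.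

Take a second functional, on the basis set of the geometry. This single point yields a 28.9 kcal/mol barrier at PBE0-D3(BJ)/def2-SVP//B3LYP-D3(BJ)/def2-SVP in the gas phase, in electronic energy, above the reactant at its lowest located minimum. Beside it stands a reaction energy of -3.9 kcal/mol at PBE0-D3(BJ)/def2-SVP//B3LYP-D3(BJ)/def2-SVP in the gas phase, in electronic energy, between the reactant and the product, each at its lowest located minimum. Set against B3LYP-D3(BJ)/def2-SVP, PBE0-D3(BJ)/def2-SVP//B3LYP-D3(BJ)/def2-SVP lowers the barrier, counted from the reactant at its lowest located minimum, by 4.5 kcal/mol, both in electronic energy in the gas phase.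

And with the other basis set on that functional? The step has a 21.9 kcal/mol barrier at PBE0-D3(BJ)/def2-TZVP//B3LYP-D3(BJ)/def2-SVP in the gas phase, in electronic energy, above the reactant at its lowest located minimum. Its companion is a reaction energy of -17.4 kcal/mol at PBE0-D3(BJ)/def2-TZVP//B3LYP-D3(BJ)/def2-SVP in the gas phase, in electronic energy, between the reactant and the product, each at its lowest located minimum. Set against B3LYP-D3(BJ)/def2-SVP, PBE0-D3(BJ)/def2-TZVP//B3LYP-D3(BJ)/def2-SVP lowers the barrier, counted from the reactant at its lowest located minimum, by 11.5 kcal/mol, both in electronic energy in the gas phase.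

Two further functionals remain, each with a basis set of its own. One single point yields a 36.9 kcal/mol barrier at M06-2X/6-311+G(d,p)//B3LYP-D3(BJ)/def2-SVP in the gas phase, in electronic energy, above the reactant at its lowest located minimum. With it comes a reaction energy of 1.8 kcal/mol at M06-2X/6-311+G(d,p)//B3LYP-D3(BJ)/def2-SVP in the gas phase, in electronic energy, between the reactant and the product, each at its lowest located minimum. Set against B3LYP-D3(BJ)/def2-SVP, M06-2X/6-311+G(d,p)//B3LYP-D3(BJ)/def2-SVP raises the barrier, counted from the reactant at its lowest located minimum, by 3.5 kcal/mol, both in electronic energy in the gas phase.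

The remaining level gives a 28.3 kcal/mol barrier at ωB97M-V/def2-TZVP//B3LYP-D3(BJ)/def2-SVP in the gas phase, in electronic energy, above the reactant at its lowest located minimum. Beside it stands a reaction energy of -12.2 kcal/mol at ωB97M-V/def2-TZVP//B3LYP-D3(BJ)/def2-SVP in the gas phase, in electronic energy, between the reactant and the product, each at its lowest located minimum. Set against B3LYP-D3(BJ)/def2-SVP, ωB97M-V/def2-TZVP//B3LYP-D3(BJ)/def2-SVP lowers the barrier, counted from the reactant at its lowest located minimum, by 5.1 kcal/mol, both in electronic energy in the gas phase.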